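What sits on and next to the reacting atoms can be read off the reaction as drawn: `C/[N+:3]([CH2-:6])=[CH:2]/[C:1](C)=O.CCO[C:9]#[CH:8]>>CCO[C:9]1=[CH:8][C@H:2]([C:1](C)=O)[N:3](C)[CH2:6]1`. As drawn, from left to right, this step is a 1,3-dipolar cycloaddition of an azomethine ylide to an alkyne. In the ylide `C/[N+:3]([CH2-:6])=[CH:2]/[C:1](C)=O`, C2 carries one hydrogen and an acetyl group, whose carbonyl carbon is C1, and a double bond joins C2 to the formally positive N3. N3 also bears a methyl group and the methylene end C6, which has the formal negative charge. The alkyne `CCO[C:9]#[CH:8]` is ethoxyacetylene: the ethoxy oxygen is attached to C9, and C8 is the terminal carbon, with one hydrogen. Two bonds form, C2-C8 and C6-C9, while C2-N3 drops to a single bond and C8-C9 drops to a double bond. The product `CCO[C:9]1=[CH:8][C@H:2]([C:1](C)=O)[N:3](C)[CH2:6]1` holds a new five-membered ring with no formal charges. In that ring N3 is a neutral amine nitrogen, C2 is a stereocentre bearing the acetyl group, and C9 keeps its ethoxy group on the ring double bond to C8. Electronic energies in the gas phase, barriers from the separated molecules; both levels on geometries from B3LYP-D3(BJ)/def2-SVP. This step's barrier reads 2.9 kcal/mol at B3LYP-D3(BJ)/def2-SVP and 5.8 kcal/mol at B3LYP-D3(BJ)/def2-TZVP, a move by +2.9 kcal/mol. In its class the 209 steps computed alike have a median move of +2.9 kcal/mol; the middle eight tenths reach from +2.3 kcal/mol to +3.4 kcal/mol: this step lies inside that span. For a next step of this class computed alike, add the class's median to its barrier at B3LYP-D3(BJ)/def2-SVP and allow 0.6 kcal/mol either way for the barrier at B3LYP-D3(BJ)/def2-TZVP: of the steps counted, eight of ten or more bear that out. Left as they are, this step's two barriers are 2.9 kcal/mol apart; the median puts the sum at 5.8 kcal/mol, a distance of 0.0 kcal/mol: within the allowance. This step is itself among the 209 steps counted.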